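`C[C:5](=[CH2:8])[O:4][CH2:2]/[CH:7]=[CH:6]/C#N`

I list the bonds. C8-C6 forms. O4-C2 breaks. That is one new bond and one lost bond in `C[C:5](=[CH2:8])[O:4][CH2:2]/[CH:7]=[CH:6]/C#N`. Around them the drawn structures shift their double bonds. C5-O4 rises to a double bond, and C2-C7 rises to a double bond. C8-C5 drops to a single bond, and C7-C6 drops to a single bond. I write down the result: `C[C:5]([CH2:8][C@H:6](C#N)[CH:7]=[CH2:2])=[O:4]`. The methyl group stays on C5. The cyano group stays on C6.

Now the saddle point. I count the reacting atoms: C8, C5, O4, C2, C7, C6. At the saddle point they form a ring of six atoms, and its shape is a chair.

I need an energy, and that needs a convention. Here it is: the level is B3LYP-D3(BJ)/def2-SVP in the gas phase and the energies are given in electronic energy, unless something else is named; a barrier is counted from the reactant at its lowest located minimum. How high is the climb at the level of the geometry? The optimised structures yield a barrier of 29.5 kcal/mol in electronic energy above the reactant at its lowest located minimum at B3LYP-D3(BJ)/def2-SVP in the gas phase. Where does the other side lie? I note a -15.0 kcal/mol reaction energy in electronic energy between the separate, relaxed molecules of the two sides at B3LYP-D3(BJ)/def2-SVP in the gas phase.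

The saddle point and both minima stay as they were optimised. Every other level is a single point on them. What does each give for the same step, and how large is each shift?

I keep the basis set and change the rest of the name. A single point brings a barrier of 36.6 kcal/mol in electronic energy above the reactant at its lowest located minimum at ωB97X-D/def2-SVP//B3LYP-D3(BJ)/def2-SVP in the gas phase. As for the shift, in electronic energy in the gas phase, the change from B3LYP-D3(BJ)/def2-SVP to ωB97X-D/def2-SVP//B3LYP-D3(BJ)/def2-SVP raises the barrier, counted from the reactant at its lowest located minimum, by 7.0 kcal/mol. The reaction energy comes next, as a -17.4 kcal/mol reaction energy in electronic energy between the separate, relaxed molecules of the two sides at ωB97X-D/def2-SVP//B3LYP-D3(BJ)/def2-SVP in the gas phase.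

I move to the next name. The computed value is a barrier of 35.9 kcal/mol in electronic energy above the reactant at its lowest located minimum at M06-2X/def2-TZVP//B3LYP-D3(BJ)/def2-SVP in the gas phase. Against the starting level, in electronic energy in the gas phase, the change from B3LYP-D3(BJ)/def2-SVP to M06-2X/def2-TZVP//B3LYP-D3(BJ)/def2-SVP raises the barrier, counted from the reactant at its lowest located minimum, by 6.4 kcal/mol. For the two sides I write a -14.8 kcal/mol reaction energy in electronic energy between the separate, relaxed molecules of the two sides at M06-2X/def2-TZVP//B3LYP-D3(BJ)/def2-SVP in the gas phase.

One name remains. Here I find a barrier of 35.0 kcal/mol in electronic energy above the reactant at its lowest located minimum at ωB97M-V/def2-TZVP//B3LYP-D3(BJ)/def2-SVP in the gas phase. For the two sides there is a -17.6 kcal/mol reaction energy in electronic energy between the separate, relaxed molecules of the two sides at ωB97M-V/def2-TZVP//B3LYP-D3(BJ)/def2-SVP in the gas phase. And the shift: in electronic energy in the gas phase, the change from B3LYP-D3(BJ)/def2-SVP to ωB97M-V/def2-TZVP//B3LYP-D3(BJ)/def2-SVP raises the barrier, counted from the reactant at its lowest located minimum, by 5.5 kcal/mol.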